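Which bonds have to be made and which broken, atom by atom, in `O=[c:3]1[o:9][n:7][c:8](-[c:5]2ccc(-c3ccccc3F)nc2)[o:1]1>>O=[C:3]=[O:9].Fc1ccccc1-c1cc[c:5]([N:7]=[C:8]=[O:1])cn1`?

The step drawn here, read from left to right, is a loss of carbon dioxide from a dioxazolone to an isocyanate (the Lossen type).

One bond forms, C5-N7, and three bonds break: C5-C8, N7-O9 and C3-O1. Beside these, C8-O1 rises to a double bond, and O9-C3 rises to a double bond as well.

What does the reactant look like around those atoms? The reactant `O=[c:3]1[o:9][n:7][c:8](-[c:5]2ccc(-c3ccccc3F)nc2)[o:1]1` holds a five-membered ring of C3, O9, N7, C8 and O1, with O9 joining C3 to N7 and O1 joining C8 back to C3. N7 and C8 are bonded directly to each other, and that bond is drawn double. C3 carries an unlabelled carbonyl oxygen outside the ring, which gives it three oxygen neighbours.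

What sits at the reacting atoms? C8 carries the one substituent of the five-membered ring, a pyridine ring attached through C5. The pyridine nitrogen stands one carbon away from C5. The carbon opposite C5 in the pyridine ring is bonded to that nitrogen and bears a phenyl ring, which has a fluorine ortho to the link between the two rings. None of the five ring atoms carries hydrogen, and neither does C5.

What is new in the products? The fragment `O=[C:3]=[O:9]` holds C3 between O9 and the carbonyl oxygen, with a double bond to each. In `[O:1]=[C:8]=[N:7][c:5]1ccc(-c2ccccc2F)nc1`, the pyridine carbon C5 now bears N7, and C8 has double bonds to N7 and O1.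

The geometries come from B3LYP-D3(BJ)/def2-SVP; the barriers, electronic energies in the gas phase, count from the reactant at its lowest located minimum.

49.5 kcal/mol at M06-2X/def2-TZVP, 44.7 kcal/mol at ωB97M-V/def2-TZVP: this step's barrier moves by -4.8 kcal/mol between the two.

Of its class 132 steps are computed alike: for them that move has a median of -4.2 kcal/mol, and eight of ten lie between -4.8 kcal/mol and -3.6 kcal/mol: this step lies at the lower edge of that span.

The barrier at M06-2X/def2-TZVP with the class's median added came within 0.6 kcal/mol of the barrier at ωB97M-V/def2-TZVP in eight of ten or more of these steps: allow for as much on a next step of the class.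

Held against this step: the sum, 45.3 kcal/mol, lies 0.6 kcal/mol from the barrier at ωB97M-V/def2-TZVP, 44.7 kcal/mol: inside the allowance.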